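`N#Cc1ccc([CH:4]=[CH2:3])cc1.FC(F)(F)[C:1](=[O:7])[O:5][OH:2]`

One group differs: the one on C4. One reaction carries 4-cyanophenyl there: `N#Cc1ccc([CH:4]=[CH2:3])cc1.FC(F)(F)[C:1](=[O:7])[O:5][OH:2]>>N#Cc1ccc([C@H:4]2[CH2:3][O:2]2)cc1.FC(F)(F)[C:1]([OH:7])=[O:5]`. The other carries 3-methoxyphenyl, on `[CH2:3]=[CH:4]c1cccc(OC)c1`, with the same partner `[O:7]=[C:1]([O:5][OH:2])C(F)(F)F`. I read the drawing. C3-O2 forms, C4-O2 forms and H2-O7 forms. O2-O5 breaks and O2-H2 breaks. The varied group is attached directly to C4, an atom that gains a bond.

Two questions now. How high is each barrier? And how far has each bond come at each transition state?

I fix my energy convention. Energies are given in electronic energy at ωB97M-V/def2-TZVP//B3LYP-D3(BJ)/def2-SVP in the gas phase, unless something else is named, and a barrier is counted from the separated molecules. In the calculation, going from the 4-cyanophenyl member to the 3-methoxyphenyl member lowers the barrier in electronic energy above the separated molecules at ωB97M-V/def2-TZVP//B3LYP-D3(BJ)/def2-SVP in the gas phase by 3.8 kcal/mol, from 19.5 kcal/mol to 15.7 kcal/mol.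

Now I look inside each transition state. By bond order is meant the Wiberg bond order in the IAO basis, by charge the IAO charge, at B3LYP-D3(BJ)/def2-SVP. I begin at C4, the carbon that carries the group. How does C4-O2 stand against C3-O2? At the transition state of the 4-cyanophenyl member, C4-O2 is less advanced than C3-O2. At the transition state of the 3-methoxyphenyl member, C4-O2 is less advanced than C3-O2.

Next is O2-O5. How does it stand against C4-O2? O2-O5 is further along than C4-O2 at the transition state of the 4-cyanophenyl member. O2-O5 is further along than C4-O2 at the transition state of the 3-methoxyphenyl member.

Then the hydrogen, H2, moving from O2 to O7. Where is O2-H2 against C3-O2? At the transition state of the 4-cyanophenyl member, O2-H2 is less advanced than C3-O2. C3-O2 is further along than O2-H2 at the transition state of the 3-methoxyphenyl member. And where is H2-O7? At the transition state of the 4-cyanophenyl member, C3-O2 is further along than H2-O7. At the transition state of the 3-methoxyphenyl member, C3-O2 is further along than H2-O7.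

I turn to C3, the other carbon of the double bond, and read its charge in both members. The calculation has -0.18 e on C3 at the transition state of the 4-cyanophenyl member beside -0.20 e on C3 at the transition state of the 3-methoxyphenyl member.

What else can I set side by side? The two members are about the same in the mean share of their change in bond order that the several forming and breaking bonds have made, the charge on C4, the charge on O2, the charge on H2, the charge on O5, the charge on O7 and the synchronicity, all at the transition state. Where do the saddle points lie on the path? The transition state is early in both members.

Where does each step end? Each product holds a three-membered ring, `N#Cc1ccc([C@H]2CO2)cc1` and `COc1cccc([C@H]2CO2)c1`, and the partner ends as `O=C(O)C(F)(F)F`. The reaction energy in electronic energy between the separate, relaxed molecules of the two sides at ωB97M-V/def2-TZVP//B3LYP-D3(BJ)/def2-SVP in the gas phase for the 4-cyanophenyl member, -52.0 kcal/mol, and that for the 3-methoxyphenyl member, -52.5 kcal/mol, are about the same.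

I have one last pair of barriers to read. The barrier in electronic energy above the separated molecules at B3LYP-D3(BJ)/def2-SVP in the gas phase for the 4-cyanophenyl member, 8.1 kcal/mol, is higher than that for the 3-methoxyphenyl member, 3.7 kcal/mol.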